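Start with what sits on and around the atoms that react. The first molecule, `CCC(C)=[C:4]=[O:2]`, is ethyl methyl ketene. Its central ketene carbon is C4, which carries O2 on one side and, on the other, a carbon bearing an ethyl group and a methyl group. Those two alkyl groups therefore stand next to C4, one atom away, and C4 itself carries no substituent of its own. The second molecule, `CO[C:3](C)=[C:7]=O`, is methoxy methyl ketene. Here the substituents sit directly on a reacting atom: C3 carries a methyl group and a methoxy group and is double-bonded to C7, the central ketene carbon. C7 carries one oxygen, which takes no part in the bond changes.

The two molecules join at two places. Between the substituted end of the methoxy ketene and the central carbon of the ethyl ketene, the new bond C3-C4 forms. Between the oxygen of the ethyl ketene and the central carbon of the methoxy ketene, the new bond C7-O2 forms. In the same step, C3-C7 drops to a single bond, and C4-O2 drops to a single bond. Nothing leaves: the product holds every atom of the two ketenes.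

That product is `CC/C(C)=[C:4]1\[O:2][C:7](=O)[C@@:3]1(C)OC`, and it contains a four-membered ring. Going round it, the ring runs from C3 to C4, on to O2, on to C7 and back to C3. C7 keeps its outer oxygen as a carbonyl group, and O2 is now the ring oxygen, so the ring is a lactone. The methyl and methoxy groups both stay on C3, which is now a ring carbon with four different neighbours. The ethyl and methyl groups stay on their carbon, which ends up outside the ring, joined by a double bond to C4.

37 reactions that we have computed ourselves make up a card of this reaction's class: each, as drawn, a [2+2] cycloaddition of two ketenes to a 4-alkylidene beta-lactone (the diketene type), each with a path that joins its two ends; all of them pair two disubstituted ketenes. At ωB97M-V/def2-TZVP//B3LYP-D3(BJ)/def2-SVP in the gas phase, all energies are electronic; a barrier counts from the separated molecules. The card's median barrier is 16.9 kcal/mol, and eight of ten of its barriers lie between 12.7 kcal/mol and 23.3 kcal/mol. With each member left out in turn, the median of the others misses its barrier by 3.6 kcal/mol on the mean and comes within two kcal/mol for 38% of them. Left out in its turn, this reaction is given 17.0 kcal/mol. Calculated, the barrier is 16.5 kcal/mol. Among the card's barriers this one lies inside the span that holds eight of ten. At 0.5 kcal/mol too high, the estimate's miss is smaller than the card's mean error of 3.6 kcal/mol. At the saddle point, C3-C4: between 1.76 Å and 2.11 Å in eight of ten of the card's reactions, 1.99 Å by the card's estimate, 2.11 Å in the calculation; C7-O2: between 2.18 Å and 2.48 Å in eight of ten of the card's reactions, 2.36 Å by the card's estimate, 2.24 Å in the calculation. As judged by how far its bonds have changed, the saddle point is early.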